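`c1ccc(-c2cccc(-c3ccccc3[CH:4]=[O:6])c2)cc1.[IrH+:3]<-1<-2<-3<-4<-5(<-[cH-]6[cH]2[cH]3[cH]5[cH]64)[N:7](CC[NH2:1]1)S(=O)(C)=O`

The organic partner is a benzaldehyde: its formyl carbon C4 carries O6 and sits on a benzene ring, and the neighbouring ring carbon bears a biphenyl group. No drawn bond ties this aldehyde to the metal; it stands beside a half-sandwich iridium hydride, the second molecule of the step: `c1ccc(-c2cccc(-c3ccccc3[CH:4]=[O:6])c2)cc1.[IrH+:3]<-1<-2<-3<-4<-5(<-[cH-]6[cH]2[cH]3[cH]5[cH]64)[N:7](CC[NH2:1]1)S(=O)(C)=O>>c1ccc(-c2cccc(-c3ccccc3[CH2:4][OH:6])c2)cc1.[Ir+:3]<-1<-2<-3<-45([N:7](S(C)(=O)=O)CC[NH:1]5)<-[cH-]5[cH]4[cH]1[cH]2[cH]53`.

In kind, the step is a transfer of two hydrogens, one from iridium and one from nitrogen, to a carbonyl group. Arrows in the drawing mark ligand atoms that lend electrons to the metal, and arrows from neighbouring carbons stand together for one side-on hold. Both energies and geometries come from OrbMol v2 (a neural network potential). The ligands on Ir3 at the start include cyclopentadienyl and a mesylated ethylenediamine. The charges drawn on the metal and on its ring cancel, and the complex is neutral. The diamine links N7, which bears the methanesulfonyl group, to N1 through an ethane bridge; N1 holds H1, and H3 sits directly on Ir3. The atoms that travel are these two hydrogens, and their new hosts lie in the aldehyde. As the drawing has it, C4-H3 and O6-H1 form while Ir3-H3 and N1-H1 break.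

Several matters stay open on the page. Do the aldehyde and the complex part at either end of the step, or do they stay in contact? At the start and at the end the two drawn molecules lie together as one complex. How do the aromatic ring on C4 and the ring ligand of Ir3 sit relative to one another? The aromatic ring on C4 faces the ring ligand of Ir3, and the opposite arrangement was not computed. At the transition state, how far has each hydrogen travelled between its old host and its new one? At the transition state the hydride lies nearer to carbon than to the metal but still bridges both, and the proton is on the move. And what of the new link between O6 and H1 at that point? No length is given for O6-H1 at the saddle point, where the method is less certain.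

On the departing side, Ir3-H3 passes from 1.58 Å in the starting form to 1.90 Å at the top of the barrier, and in the starting form N1-H1 is 1.02 Å, at the top of the barrier 1.18 Å. On the receiving side, C4-H3 is 1.23 Å at the top of the barrier and 1.09 Å in the final form, and in the final form O6-H1 measures 0.97 Å. The angle N1-H1-O6 is 166° at the top of the barrier. O6-C4 moves from 1.22 Å in the starting form to 1.32 Å at the top of the barrier and to 1.42 Å in the final form. The product pair is a benzyl alcohol beside an iridium complex whose N1 has given up H1. Ir3-N1 is 2.15 Å in the starting form, 2.09 Å at the top of the barrier and 1.94 Å in the final form, and Ir3-N7 measures 2.04 Å at the top of the barrier, against 2.10 Å in the starting form and 2.02 Å in the final form.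

OrbMol v2 approximates ωB97M-V/def2-TZVPD, and a small network taught at this level on similar steps corrected the electronic energies. Zero-point energy is left out of the electronic energies, and a hydrogen moves in this step. Counting starts at the starting minimum, with gas-phase electronic energy. The step has a 20.5 kcal/mol barrier. The barrier starts from a single conformer and arrangement of the partners, and a lower one is not ruled out. The end lies 4.0 kcal/mol above the start, which leaves 16.5 kcal/mol for the reverse step. Just this step of the cycle was computed.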